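`[CH2:7]=[N+:8]=[N-:3].CC/[CH:6]=[CH:9]/C=O`

I start with the bonds. C7-C9 forms. N3-C6 forms. No bond on my list breaks outright. That is the skeleton of the step, and I fix it before anything else.

Now the partners. One is `[CH2:7]=[N+:8]=[N-:3]`, three heavy atoms in a row, with C7 at one end and N3 at the other, N8 between them. The other is `CC/[CH:6]=[CH:9]/C=O`, where C6 carries the ethyl group and C9 carries the aldehyde group. C7 goes to C9, N3 goes to C6. C9-C6 drops to a single bond. C7-N8 drops to a single bond. The product is `CC[C@@H:6]1[N:3]=[N:8][CH2:7][C@H:9]1C=O`. I trace it: C6, N3, N8, C7, C9 and back to C6, so a ring has closed. The ethyl group and the aldehyde group stay on neighbouring ring carbons.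

At the saddle point the reacting atoms form a ring of five atoms, and the aldehyde's carbonyl group is s-trans to the reacting C9-C6 double bond. I take that as given and move on.

Next I need an energy, and an energy needs a convention. For everything below, the level is B3LYP-D3(BJ)/def2-SVP in the gas phase and the energies are given in electronic energy, unless something else is named; a barrier is counted from the separated molecules. The saddle point and the minima on both sides were optimised at that level. Every other level is a single point on those same geometries.

What is open? How high is the barrier at the geometry's own level? What does the change of basis set do to it? What does each change of functional do to it? I leave these as questions and go through them in order.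

Shifts come ahead of absolute values. I keep the functional and change the basis set: set against B3LYP-D3(BJ)/def2-SVP, B3LYP-D3(BJ)/def2-TZVP//B3LYP-D3(BJ)/def2-SVP raises the barrier, counted from the separated molecules, by 2.1 kcal/mol, both in electronic energy in the gas phase. Then I turn to the second level on my list: set against B3LYP-D3(BJ)/def2-SVP, M06-2X/6-311+G(d,p)//B3LYP-D3(BJ)/def2-SVP raises the barrier, counted from the separated molecules, by 2.1 kcal/mol, both in electronic energy in the gas phase. Then the third: set against B3LYP-D3(BJ)/def2-SVP, PBE0-D3(BJ)/def2-SVP//B3LYP-D3(BJ)/def2-SVP lowers the barrier, counted from the separated molecules, by 1.1 kcal/mol, both in electronic energy in the gas phase.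

Three shifts, each with its own direction and size. I commit to them and go on to the barriers themselves, in the same order of levels. For this cycloaddition, on the geometries optimised at B3LYP-D3(BJ)/def2-SVP, the saddle point's and those of the minima on both sides, the barrier in electronic energy above the separated molecules in the gas phase comes to 11.8 kcal/mol at B3LYP-D3(BJ)/def2-SVP, 13.9 kcal/mol at B3LYP-D3(BJ)/def2-TZVP, 13.9 kcal/mol at M06-2X/6-311+G(d,p) and 10.8 kcal/mol at PBE0-D3(BJ)/def2-SVP.

The reaction energies get their own pass. From the two reactants to the ring product, the calculation gives a -30.0 kcal/mol reaction energy in electronic energy between the separate, relaxed molecules of the two sides at B3LYP-D3(BJ)/def2-SVP in the gas phase. With the other basis set I read a -25.9 kcal/mol reaction energy in electronic energy between the separate, relaxed molecules of the two sides at B3LYP-D3(BJ)/def2-TZVP//B3LYP-D3(BJ)/def2-SVP in the gas phase. The second level on my list yields a -35.3 kcal/mol reaction energy in electronic energy between the separate, relaxed molecules of the two sides at M06-2X/6-311+G(d,p)//B3LYP-D3(BJ)/def2-SVP in the gas phase. The third one closes the set with a -38.2 kcal/mol reaction energy in electronic energy between the separate, relaxed molecules of the two sides at PBE0-D3(BJ)/def2-SVP//B3LYP-D3(BJ)/def2-SVP in the gas phase.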